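When you say the barrier of this step, which number do you mean, given that one saddle point can be quoted several ways?

Take the ring of six atoms in which the bonds change, and read it off the reaction as drawn: `CN(C)[C:3](=[S:8])[O:1][CH2:6]/[CH:5]=[CH:2]/C(=O)C(F)(F)F>>CN(C)[C:3]([S:8][C@H:2](C(=O)C(F)(F)F)[CH:5]=[CH2:6])=[O:1]`. Walk round the ring from the sulfur: S8 is double-bonded to C3, C3 is bonded to O1, O1 to C6, C6 to C5, and C5 is double-bonded to C2. Outside the ring, C3 carries the dimethylamino group and C2 carries the trifluoroacetyl group. On the right of the arrow, S8-C2 forms and O1-C6 breaks. C3-O1 rises to a double bond, S8-C3 drops to a single bond, C6-C5 rises to a double bond and C5-C2 drops to a single bond. As drawn, from left to right, this step is a [3,3] rearrangement of an O-allylic thiono compound to the S-allylic thiolo compound, drawn as one step. At the saddle point, these six atoms lie roughly as in the chair form of cyclohexane.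

Four things are open. How high does that saddle point stand above the reactant? How far does the number move from one kind of energy to the next? How far does it move from one level of theory to another, on the same geometries? And where does the step end?

Fix the convention for a start. Unless something else is named, barriers are counted from the reactant at its lowest located minimum and given in electronic energy, in the gas phase, at ωB97M-V/def2-TZVP//B3LYP-D3(BJ)/def2-SVP. With that convention, the calculation gives a barrier of 35.8 kcal/mol in electronic energy above the reactant at its lowest located minimum at ωB97M-V/def2-TZVP//B3LYP-D3(BJ)/def2-SVP in the gas phase.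

Zero-point energy is the energy of vibration that a molecule retains even in its lowest vibrational state. Next comes a barrier of 34.4 kcal/mol in electronic energy with zero-point energy above the reactant at its lowest located minimum at ωB97M-V/def2-TZVP//B3LYP-D3(BJ)/def2-SVP in the gas phase. Then the ladder reaches a barrier of 34.0 kcal/mol in enthalpy above the reactant at its lowest located minimum at ωB97M-V/def2-TZVP//B3LYP-D3(BJ)/def2-SVP in the gas phase. One rung on stands a barrier of 35.8 kcal/mol in free energy (harmonic, 1 atm) above the reactant at its lowest located minimum at ωB97M-V/def2-TZVP//B3LYP-D3(BJ)/def2-SVP in the gas phase. The treatment of the low modes comes in with a barrier of 35.1 kcal/mol in free energy (low modes after Grimme, 1 atm) above the reactant at its lowest located minimum at ωB97M-V/def2-TZVP//B3LYP-D3(BJ)/def2-SVP in the gas phase. The standard state is the last switch, with a barrier of 35.8 kcal/mol in free energy (harmonic, 1 M) above the reactant at its lowest located minimum at ωB97M-V/def2-TZVP//B3LYP-D3(BJ)/def2-SVP in the gas phase. Its partner, with the low modes treated as before, is a barrier of 35.1 kcal/mol in free energy (low modes after Grimme, 1 M) above the reactant at its lowest located minimum at ωB97M-V/def2-TZVP//B3LYP-D3(BJ)/def2-SVP in the gas phase.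

Now hold the geometries fixed and change the level of theory. Side by side, the barrier in electronic energy above the reactant at its lowest located minimum in the gas phase, always with the saddle point and the minima on both sides as optimised at B3LYP-D3(BJ)/def2-SVP, comes to 29.4 kcal/mol at B3LYP-D3(BJ)/def2-SVP, 28.9 kcal/mol at B3LYP-D3(BJ)/6-31G(d), 37.3 kcal/mol at M06-2X/6-31G(d), 35.9 kcal/mol at ωB97X-D/6-311+G(d,p) and 35.8 kcal/mol at ωB97M-V/def2-TZVP. Each level can also be read against the level of the geometry. For the first of these comparisons, in electronic energy in the gas phase, the change from B3LYP-D3(BJ)/def2-SVP to B3LYP-D3(BJ)/6-31G(d)//B3LYP-D3(BJ)/def2-SVP moves the barrier, counted from the reactant at its lowest located minimum, by 0.5 kcal/mol: the two values count as about the same. For the second, in electronic energy in the gas phase, the change from B3LYP-D3(BJ)/def2-SVP to M06-2X/6-31G(d)//B3LYP-D3(BJ)/def2-SVP raises the barrier, counted from the reactant at its lowest located minimum, by 7.9 kcal/mol. For the third, in electronic energy in the gas phase, the change from B3LYP-D3(BJ)/def2-SVP to ωB97X-D/6-311+G(d,p)//B3LYP-D3(BJ)/def2-SVP raises the barrier, counted from the reactant at its lowest located minimum, by 6.5 kcal/mol.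

Where does the step lead? The step has a reaction energy of 1.7 kcal/mol in electronic energy between the minima at the two ends of the path at B3LYP-D3(BJ)/def2-SVP in the gas phase. The step shows a reaction energy of -0.8 kcal/mol in electronic energy between the minima at the two ends of the path at ωB97M-V/def2-TZVP//B3LYP-D3(BJ)/def2-SVP in the gas phase.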